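In the step `C[C:8](=O)[O:3]/[CH:7]=[N:2]/c1ccc(Cl)cc1>>C[C:8](=O)[N:2](c1ccc(Cl)cc1)[CH:7]=[O:3]`, which bonds change, and where does this step stand within its class? As drawn, from left to right, this step is a Mumm rearrangement. N2-C8 is the new bond on the product side, and O3-C8 is the bond that is gone: the acetyl carbon C8 leaves O3 and passes to N2. Apart from its aryl ring, the reactant is an open chain. In it, C8 carries a methyl group and a carbonyl oxygen and is joined through O3 to C7. O3 has two neighbours there, C8 and C7, and is singly bonded to both. C7 bears one hydrogen and is double-bonded to N2, and N2 carries a para-chlorophenyl ring. The product is an imide, an isomer of the reactant. Its nitrogen N2 has three neighbours: C8, C7 and the ring carbon. N2 thus carries two acyl groups, an acetyl group through C8 and a formyl group through C7, beside the para-chlorophenyl ring. C7-O3 rises to a double bond, and C7-N2 drops to a single bond. O3 is the formyl oxygen of the product, with C7 as its one neighbour. A reaction energy is the difference between the reactant and the product, each at its lowest located minimum; the comparison is of electronic energies in the gas phase; both levels are run on one set of geometries, from B3LYP-D3(BJ)/def2-SVP. This step's reaction energy is -13.3 kcal/mol at B3LYP-D3(BJ)/def2-SVP and -11.6 kcal/mol at ωB97M-V/def2-TZVP; that is a shift of +1.7 kcal/mol. Over 147 counted steps of this class, the shift has a median of +2.3 kcal/mol, eight of ten from +1.5 kcal/mol to +3.1 kcal/mol; this step is among those counted and lies inside that span. With a further step of this class in hand, the reaction energy at ωB97M-V/def2-TZVP is estimated as the one at B3LYP-D3(BJ)/def2-SVP plus 2.3 kcal/mol, give or take 0.8 kcal/mol, that span's farthest reach from its median; it is the shift's spread that the margin measures: how near either level comes to the true value is another matter. This step by the rule: -13.3 kcal/mol plus 2.3 kcal/mol comes to -11.0 kcal/mol; the value computed at ωB97M-V/def2-TZVP is -11.6 kcal/mol, 0.6 kcal/mol away, inside the margin.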